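Here is the step, with labels on the reacting atoms: `CS(=O)(=O)[N:7]=[N+:1]=[N-:8].Brc1ccc(C[C:4]#[CH:9])cc1>>CS(=O)(=O)[n:7]1[n:1][n:8][cH:9][c:4]1Cc1ccc(Br)cc1`.

Which bonds have to be made? Two of them: N7-C4 and N8-C9. And which have to be broken? As drawn, no bond breaks outright, and every atom of both molecules turns up in the product. What you get instead is a change of order: C4-C9 starts as a triple bond and drops to a double bond, N7-N1 drops from a double bond to a single bond, and N1-N8 changes as well.

Now take the two molecules one at a time. What does the azide look like? It is `CS(=O)(=O)[N:7]=[N+:1]=[N-:8]`, a sulfonyl azide: a chain of three nitrogens, with N7 carrying the methylsulfonyl group through sulfur, N1 in the middle with a formal plus charge, and N8 at the open end with a formal minus charge. Its partner is `[CH:9]#[C:4]Cc1ccc(Br)cc1`, a terminal alkyne. C9 is the end carbon and carries the hydrogen. C4 is the inner carbon, joined through a methylene group to a benzene ring with bromine para to that methylene.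

Which end meets which? Read it off the labels. The two outer nitrogens, N7 and N8, each take one alkyne carbon: N7 goes to C4, and N8 goes to C9. N1 bonds to neither carbon and stays between N7 and N8. Now count round the new ring: N7, N1, N8, C9, C4, and back to N7. That makes five atoms, and the product `CS(=O)(=O)[n:7]1[n:1][n:8][cH:9][c:4]1Cc1ccc(Br)cc1` is a triazole. The formal charges of the azide are gone from it as drawn. The methylsulfonyl group stands on N7, the bromobenzyl group stands on the neighbouring ring atom C4, and C9 keeps its hydrogen.

How high is the pass that leads to this ring?

Energies are electronic, at B3LYP-D3(BJ)/def2-SVP; the barrier is counted from the complex of the two partners; each number in a solvent rests on single points at the gas-phase geometries and is set against the gas phase; 0.5 kcal/mol or less counts as about the same. The calculation gives this step a barrier of 19.2 kcal/mol in the gas phase. For acetonitrile, the conductor-like model raises the barrier by 0.3 kcal/mol; SMD lowers it by 0.3 kcal/mol: both count as about the same as in the gas phase. For toluene, the conductor-like model raises the barrier by 0.2 kcal/mol; SMD lowers it by 0.6 kcal/mol: the first counts as about the same as in the gas phase. In the conductor-like model the barrier comes out about the same in acetonitrile and in toluene: 0.1 kcal/mol apart. The charges are IAO charges. The labelled atoms, as drawn, are the three azide nitrogens N7, N1 and N8 and the two alkyne carbons C4 and C9; at them N7-C4 and N8-C9 form, C4-C9 drops to a double bond, N7-N1 drops to a single bond, and N1-N8 changes as well. The labelled atoms bear 0.21 e less charge, whatever its sign, at the transition state than at the reactant end of the path. In every 100 steps computed alike whose labelled atoms bear over 0.10 e less charge, signs aside, at the transition state, acetonitrile in the conductor-like model lowers the barrier in 31, raises it in 34 and leaves it about the same in 35: this step belongs to the 35 with about the same barrier; in SMD acetonitrile leaves this step's barrier about the same.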